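Bonds to make and break, from the drawing `C[C:4]#[N+:2][O-:3].COC[CH:6]=[S:7]>>COC[C@H:6]1[O:3][N:2]=[C:4](C)[S:7]1`: C4-S7 and O3-C6 are new, and no bond is gone outright. The step drawn here, read from left to right, is a 1,3-dipolar cycloaddition of a nitrile oxide to a thiocarbonyl group. On the left stands the nitrile oxide `C[C:4]#[N+:2][O-:3]`: C4 carries a methyl group and is triple-bonded to N2, which has a formal plus charge, and O3 on N2 has a formal minus charge. Its partner `COC[CH:6]=[S:7]` is a thioaldehyde: C6 is double-bonded to S7 and carries one hydrogen and a methoxymethyl group. The product side is the single molecule `COC[C@H:6]1[O:3][N:2]=[C:4](C)[S:7]1`, a five-membered ring running C6, O3, N2, C4, S7. C4-N2 drops to a double bond, and S7-C6 drops to a single bond. The formal charges on N2 and O3 are gone in the product. C6 is a stereocentre as drawn, bearing O3, S7, hydrogen and the methoxymethyl group. Only the level of the energy changes: the geometries are those of B3LYP-D3(BJ)/def2-SVP; the comparison is of electronic energies in the gas phase; a reaction energy is the difference between the separate, relaxed molecules of the two sides. The reaction energy of this step is -43.6 kcal/mol at B3LYP-D3(BJ)/def2-SVP, -50.0 kcal/mol at ωB97M-V/def2-TZVP; that is a shift of -6.4 kcal/mol. For this class (71 counted steps), the median shift is -7.5 kcal/mol and eight of ten fall between -9.4 kcal/mol and -6.5 kcal/mol; this step is among those counted and lies over that span. Given a further step of the class, the reaction energy at ωB97M-V/def2-TZVP is estimated as the one at B3LYP-D3(BJ)/def2-SVP less 7.5 kcal/mol, with a margin of 1.9 kcal/mol, as far as that span reaches from the median; such a margin covers the move from one level to the other and says nothing of the error left at the second. Applied to this step, the rule turns -43.6 kcal/mol into -51.1 kcal/mol (less 7.5 kcal/mol); at ωB97M-V/def2-TZVP the calculation gives -50.0 kcal/mol, a gap of 1.1 kcal/mol, inside the margin; since the margin is the span's longer side, a step beyond the end nearer the median can still lie inside it.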